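The methyl member: `C/[C:1]([CH:6]=[CH2:2])=[CH:5]/[CH:3]=[CH:9]\[CH3:10]>>C[C:1](=[CH:6]/[CH3:2])/[CH:5]=[CH:3]\[CH:9]=[CH2:10]`. The ethyl member: `CC/[C:1]([CH:6]=[CH2:2])=[CH:5]/[CH:3]=[CH:9]\[CH3:10]>>CC[C:1](=[CH:6]/[CH3:2])/[CH:5]=[CH:3]\[CH:9]=[CH2:10]`. One class holds both reactions shown: taken from left to right as drawn, either one is a [1,7]-sigmatropic hydrogen shift.

The methyl member and the ethyl member share one chain of seven carbons, linked C2, C6, C1, C5, C3, C9, C10, and each side of each reaction is a triene on that chain. On the left-hand side, C2 is a methylene end and H10 stands on C10; on the right-hand side, the former H10 stands on C2 and C10 is a methylene end. In both reactions, H10-C2 forms and H10-C10 breaks. C10-C9, C3-C5 and C1-C6 each rise to a double bond; C9-C3, C5-C1 and C6-C2 each drop to a single bond. The one changed group is a methyl group in the methyl member and an ethyl group in the ethyl member. On both sides it stands on C1, an atom whose bonds change.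

A difference of 1.0 kcal/mol or less is too close to call; above that, the lower reaction energy is the more negative or less positive one; the same structures, those optimised at B3LYP-D3(BJ)/def2-SVP, are used at both levels; the reaction energies compared are electronic ones, for the gas phase; both reaction energies are defined alike: the difference between the reactant and the product, each at its lowest located minimum, with the left-hand side subtracted.

At B3LYP-D3(BJ)/def2-SVP, 3.1 kcal/mol is computed as the reaction energy of the methyl member, 2.6 kcal/mol as that of the ethyl member; neither is named as the lower, since 0.5 kcal/mol is too close to call.

The methyl member's reaction energy at ωB97M-V/def2-TZVP amounts to 3.4 kcal/mol, the ethyl member's to 0.8 kcal/mol: the ethyl member is lower in reaction energy by 2.6 kcal/mol.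

Subtracting the methyl member's reaction energy from the ethyl member's gives the energy of a formal exchange: the ethyl member's reaction forwards, the methyl member's backwards.

The shifts from B3LYP-D3(BJ)/def2-SVP to ωB97M-V/def2-TZVP are +0.3 kcal/mol (the methyl member) and -1.8 kcal/mol (the ethyl member); the difference between the two changes by 2.1 kcal/mol, from -0.5 kcal/mol to -2.6 kcal/mol.

For 164 counted pairs from 66 reactions of the class, the median sizes are 0.7 kcal/mol for the shift of a reaction energy and 1.2 kcal/mol for the change of a difference; in eight pairs out of ten the change stays at 2.3 kcal/mol or less; a lower member can be named at B3LYP-D3(BJ)/def2-SVP in 96 pairs: at ωB97M-V/def2-TZVP the same member is lower in 80, the other in none, and the call is too close in 16; the pairs counted for the class include this pair.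

For one more pair from the class, no correction is applied: the difference at B3LYP-D3(BJ)/def2-SVP is taken over at ωB97M-V/def2-TZVP, and eight times out of ten that misses by 2.3 kcal/mol or less; in 80 of the 96 ranked pairs the lower member stays the same; for a single reaction energy the median shift, 0.7 kcal/mol, is not above the 1.2 kcal/mol by which a difference changes; the counts compare one setting with the other and give no verdict on either level.

For this pair the rule is off by 2.1 kcal/mol, a miss within the 2.3 kcal/mol that covers eight pairs in ten; no ranking can be given at B3LYP-D3(BJ)/def2-SVP; at ωB97M-V/def2-TZVP the ethyl member is the lower.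

How often such an estimate holds was counted on some computed cases of the class; for further cases it may hold less often.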